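`Cl/[CH:7]=[CH:9]\[CH:2]=[CH2:6].O=C[CH:3]=[CH2:5]>>O=C[C@@H:3]1[CH2:6][CH:2]=[CH:9][C@@H:7](Cl)[CH2:5]1`

`CO/[CH:7]=[CH:9]\[CH:2]=[CH2:6].O=C[CH:3]=[CH2:5]>>CO[C@H:7]1[CH:9]=[CH:2][CH2:6][C@H:3](C=O)[CH2:5]1`

As drawn, from left to right, either reaction is a Diels-Alder reaction.

Same in the chloro member and the methoxy member: the dienophile, acrolein, with its double bond C3-C5 and a formyl group on C3, and the carbon skeleton of the diene, a chain of four carbons running C7, C9, C2, C6. That chain has double bonds C7-C9 and C2-C6, joined by the single bond C2-C9, and C6 is a methylene end. Two bonds form, C6-C3 and C7-C5, and no bond breaks. C3-C5 drops to a single bond, as do C6-C2 and C9-C7, while C2-C9 rises to a double bond.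

The one change is the group on C7: a chloro group in the chloro member, a methoxy group, attached through its oxygen, in the methoxy member. It sits directly on a reacting atom, one that gains a bond. C7 is the diene end that joins C5.

Each product is a cyclohexene: a six-membered carbon ring of C3, C6, C2, C9, C7 and C5, with its double bond at C2-C9. The formyl group stays on C3 and the varied group on C7, and the ring methylene C5 links those two carbons.

All barriers here are electronic energies from one level, B3LYP-D3(BJ)/def2-SVP; one set of geometries, from the gas phase, serves both media; a gap is called only where it is larger than 1.0 kcal/mol; a barrier means, for both members, the height above the separated molecules.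

The chloro member's barrier stands at 14.8 kcal/mol and the methoxy member's at 13.6 kcal/mol in the gas phase; between the two lies a gap of 1.2 kcal/mol, the methoxy member being the lower.

In a conductor-like polarizable continuum model of toluene, the chloro member has a barrier of 15.1 kcal/mol and the methoxy member one of 13.9 kcal/mol: the two lie 1.2 kcal/mol apart, and the methoxy member has the lower barrier.

The barriers move by +0.3 kcal/mol for the chloro member and by +0.3 kcal/mol for the methoxy member between the gas phase and the conductor-like model of toluene: taken as the methoxy member's barrier less the chloro member's, the gap is -1.2 kcal/mol before the change and after, the same to the tenth.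

Among 3,493 counted pairs that 3,736 reactions of the class form, the median size of a barrier's move is 0.4 kcal/mol, that of a gap's move 0.2 kcal/mol; 0.5 kcal/mol or less is the move of eight gaps in ten; counted over the 2,041 pairs whose gap is called in the gas phase: the same order in the conductor-like model of toluene in 1,891, the other order in none, too close to call in 150; this pair is one of those counted.

If a further pair of this class is in question, the gap in the gas phase stands for the gap in the conductor-like model of toluene, give or take 0.5 kcal/mol in eight cases of ten; a single barrier is another matter: its median move, 0.4 kcal/mol, is at least twice the gap's, 0.2 kcal/mol; none of these numbers says how accurate the continuum model is.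

For this pair the gap's move is 0.0 kcal/mol: within the 0.5 kcal/mol that covers eight cases of ten; and the order stands: the lower barrier is the methoxy member's in the gas phase and in the conductor-like model of toluene.

How often such an estimate holds was counted on some computed cases of the class; for further cases it may hold less often.

On the same geometries the more reliable ωB97M-V/def2-TZVP gives gas-phase barriers of 22.3 kcal/mol for the chloro member and 20.4 kcal/mol for the methoxy member.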